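How high is the barrier of this step, given that several numbers get quoted for it?

Let us begin with the drawing: `Clc1ccccc1[C:9]([CH:8]=[C:6]=[O:3])=[O:1].CO[C:4]#[CH:7]>>CO[c:4]1[o:1][c:9](-c2ccccc2Cl)[cH:8][c:6](=[O:3])[cH:7]1`. In the left partner, C9 carries the chlorophenyl ring and the carbonyl oxygen O1, and C8 joins C9 to the ketene carbon C6, which holds O3. In the right partner, C4 carries the methoxy group, and C7 is the alkyne end with its hydrogen. The bonds that form are O1-C4 and C6-C7. The product holds a six-membered ring with one ring oxygen. As drawn, from left to right, this step is a [4+2] cycloaddition of an alpha-oxoketene with an alkyne to a 4H-pyran-4-one.

The forecaster reasoned that C6 was the electrophilic site of the ketene. It reasoned that the methoxy oxygen pushed electron density onto C7. The forecaster expected a low barrier because the alkyne was a strong donor and the ketene an activated electrophile. The forecaster expected a very exothermic step. It reasoned that the ketene and the triple bond would become a conjugated ring with two new sigma bonds.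

One convention comes first: unless something else is named, an energy here is an electronic energy at ωB97M-V/def2-TZVP on geometries from B3LYP-D3(BJ)/def2-SVP in the gas phase, and a barrier is counted from the separated molecules. The calculation gives a 9.6 kcal/mol barrier in electronic energy above the separated molecules at ωB97M-V/def2-TZVP//B3LYP-D3(BJ)/def2-SVP in the gas phase. As for the height of the saddle point, the blind forecast of 11.0 kcal/mol for the barrier in electronic energy above the separated molecules at ωB97M-V/def2-TZVP//B3LYP-D3(BJ)/def2-SVP in the gas phase came out 1.4 kcal/mol too high, which counts as a hit.

Now take the kinds of energy one at a time, beginning from that bare electronic value. Next comes a 10.4 kcal/mol barrier in electronic energy with zero-point energy above the separated molecules at ωB97M-V/def2-TZVP//B3LYP-D3(BJ)/def2-SVP in the gas phase. The enthalpy of activation is the heat taken up at constant pressure in going from the starting molecules to the saddle point. That climb comes out as a 10.1 kcal/mol barrier in enthalpy above the separated molecules at ωB97M-V/def2-TZVP//B3LYP-D3(BJ)/def2-SVP in the gas phase. Free energy is the next kind, and here the saddle point has a 22.5 kcal/mol barrier in free energy (harmonic, 1 atm) above the separated molecules at ωB97M-V/def2-TZVP//B3LYP-D3(BJ)/def2-SVP in the gas phase. The treatment of low modes enters with a 23.4 kcal/mol barrier in free energy (low modes after Grimme, 1 atm) above the separated molecules at ωB97M-V/def2-TZVP//B3LYP-D3(BJ)/def2-SVP in the gas phase. The standard state is the last setting, and it brings a 20.6 kcal/mol barrier in free energy (harmonic, 1 M) above the separated molecules at ωB97M-V/def2-TZVP//B3LYP-D3(BJ)/def2-SVP in the gas phase and a 21.5 kcal/mol barrier in free energy (low modes after Grimme, 1 M) above the separated molecules at ωB97M-V/def2-TZVP//B3LYP-D3(BJ)/def2-SVP in the gas phase.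

Now for the starting point of the count. Two partners can be counted from far apart or from the complex that they form. Counted from the complex of the two partners the barrier in electronic energy at B3LYP-D3(BJ)/def2-SVP in the gas phase is 8.5 kcal/mol higher than counted from the separated molecules. One caution: in a basis of this size each partner borrows the other's basis functions once the two are close, which lowers the complex and the transition state by a few kcal/mol against the separated molecules (basis-set superposition). The minimum at the reactant end of the path is the zero we take up now. The optimised complex gives a 15.7 kcal/mol barrier in electronic energy above the complex of the two partners at ωB97M-V/def2-TZVP//B3LYP-D3(BJ)/def2-SVP in the gas phase. Its free-energy counterpart is a 17.3 kcal/mol barrier in free energy (harmonic, 1 atm) above the complex of the two partners at ωB97M-V/def2-TZVP//B3LYP-D3(BJ)/def2-SVP in the gas phase.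

Where does the step lead? The path ends with a -62.9 kcal/mol reaction energy in electronic energy between the minima at the two ends of the path at ωB97M-V/def2-TZVP//B3LYP-D3(BJ)/def2-SVP in the gas phase. The same path shows a -65.5 kcal/mol reaction energy in electronic energy between the minima at the two ends of the path at B3LYP-D3(BJ)/def2-SVP in the gas phase. The two sides have a -70.8 kcal/mol reaction energy in electronic energy between the separate, relaxed molecules of the two sides at ωB97M-V/def2-TZVP//B3LYP-D3(BJ)/def2-SVP in the gas phase. The blind forecast of -60.0 kcal/mol for the reaction energy in electronic energy between the separate, relaxed molecules of the two sides at ωB97M-V/def2-TZVP//B3LYP-D3(BJ)/def2-SVP in the gas phase came out 10.8 kcal/mol too high.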